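`O=[N+]([O-])c1ccc([C:3]2=[CH:1][C@@H:6]3O[C@H:9]2[CH:2]=[CH:5]3)cc1`

Exam question: trace the loss of the alkyne from the oxygen-bridged reactant along its reaction path, and state where the transition state lies and how the two breaking bonds relate to each other.

Answer: the bonds to break are C6-C1 and C9-C3, and no bond between atoms that were apart has to be made, in the reaction `O=[N+]([O-])c1ccc([C:3]2=[CH:1][C@@H:6]3O[C@H:9]2[CH:2]=[CH:5]3)cc1>>O=[N+]([O-])c1ccc([C:3]#[CH:1])cc1.o1[cH:6][cH:5][cH:2][cH:9]1`. As drawn, from left to right, this step is a retro-Diels-Alder loss of an alkyne from a 7-oxanorbornadiene to a furan.

The reactant `O=[N+]([O-])c1ccc([C:3]2=[CH:1][C@@H:6]3O[C@H:9]2[CH:2]=[CH:5]3)cc1` is drawn with a six-membered carbon ring and an oxygen atom bridging two of its members. Those two are C6 and C9. The ring holds two double bonds, C3-C1 and C5-C2. The nitrophenyl group stands on C3, and C1, C2, C5, C6 and C9 each carry one hydrogen.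

With C6-C1 and C9-C3 gone, two molecules remain. The atoms C1 and C3 end up in the alkyne, and C2, C5, C6 and C9 end up in the furan. C3-C1 rises to the triple bond of the alkyne `C#Cc1ccc([N+](=O)[O-])cc1`. C6, C5, C2, C9 and the oxygen atom make up the ring of the furan `[cH:2]1[cH:5][cH:6]o[cH:9]1`. In that ring, as drawn, C6-C5 rises to a double bond, C2-C9 rises to a double bond, and C5-C2 drops to a single bond.

Throughout, charges are IAO charges and bond orders are Wiberg bond orders in the IAO basis. For the energies, unless something else is named, an energy here is an electronic energy at B3LYP-D3(BJ)/def2-SVP in the gas phase, and a barrier is counted from the minimum at the reactant end of the path.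

In the computed path, the atoms to follow are C1, C3, C6 and C9: at 1% of the stretch of the path in which the bonds change the electronic energy at B3LYP-D3(BJ)/def2-SVP in the gas phase is 9.0 kcal/mol above the minimum at the reactant end of the path, with C6-C1 at 1.57 Å (bond order 0.95), C9-C3 at 1.68 Å (0.87).

Where does the transition state lie? The transition state comes at 56% of the stretch of the path in which the bonds change, and judged by how far the bond changes have come, the transition state is central.

How high does it stand? The calculation gives a barrier in electronic energy above the minimum at the reactant end of the path at B3LYP-D3(BJ)/def2-SVP in the gas phase that comes to 33.6 kcal/mol. Beside it stands a barrier in electronic energy above the minimum at the reactant end of the path at ωB97M-V/def2-TZVP//B3LYP-D3(BJ)/def2-SVP in the gas phase that comes to 42.0 kcal/mol.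

Do C6-C1 and C9-C3 break together or one after the other? Along the path C6-C1 lags behind C9-C3. Bond by bond, C9-C3 reaches half of its change at 35% of the stretch of the path in which the bonds change, and C6-C1 reaches half of its change at 60% of that stretch. Along the path the bonds change in one stage.

Which of the two has come further at the transition state? At the transition state, C9-C3 is further along than C6-C1.

What separates C6 from C1 and C9 from C3 at that point? At 56% of the stretch of the path in which the bonds change the electronic energy at B3LYP-D3(BJ)/def2-SVP in the gas phase is 33.6 kcal/mol above the minimum at the reactant end of the path, with C6-C1 at 1.86 Å (bond order 0.57), C9-C3 at 2.51 Å (0.23). At 56% of that stretch the path is not yet at its end: the energy there lies 27.7 kcal/mol above the minimum at the product end of the path. The step has a 5.9 kcal/mol reaction energy in electronic energy between the minima at the two ends of the path at B3LYP-D3(BJ)/def2-SVP in the gas phase.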